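`C=C/[CH:5]=[N+:2](/C)[CH2-:4].C[Se][CH:8]=[CH2:9]`

What happens to the barrier of this cycloaddition when the vinyl group on C5 of the dipole is replaced by an acetyl group?

Let us begin with the drawing. The vinyl member runs as `C=C/[CH:5]=[N+:2](/C)[CH2-:4].C[Se][CH:8]=[CH2:9]>>C=C[C@H:5]1[N:2](C)[CH2:4][C@@H:8]([Se]C)[CH2:9]1`. In its dipole, C5 carries the vinyl group, N2 carries a methyl group and C4 is a methylene end. On the partner `[CH2:9]=[CH:8][Se]C`, C8 carries the methylseleno group and C9 is the unsubstituted end. The acetyl member has the dipole `C/[N+:2]([CH2-:4])=[CH:5]/[C:7](C)=[O:1]`, with C7 of the acetyl group joined to C5; the partner stays the same. The group that varies therefore sits directly on a reacting atom. C5-C9 forms at that carbon, and C4-C8 forms at the other end of the dipole.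

What should the change do? The forecaster reasoned that the methylseleno group would make the alkene electron-rich, with C9 as its nucleophilic end. It expected the acetyl group to lower the empty orbital of the dipole and, probably mistakenly, to concentrate its largest lobe on C5; that lobe more likely lies on C4, the iminium-like end. The forecaster argued that the vinyl group would raise the filled orbital more than it would lower the empty one, and that a weaker frontier interaction with this alkene would result. The forecaster judged that the orbital gain would outweigh the cost of distorting the acetyl dipole. The forecaster concluded that the acetyl member would have the lower barrier, and it guessed a figure for the gap.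

The setting, unless another is named: electronic energy, ωB97M-V/def2-TZVP//B3LYP-D3(BJ)/def2-SVP, the gas phase; a barrier is measured from the separated molecules. The members are compared by their exo transition states, and the endo ones are left out. The blind forecast that the acetyl member would have the lower barrier does not hold: the barrier in electronic energy above the separated molecules at ωB97M-V/def2-TZVP//B3LYP-D3(BJ)/def2-SVP in the gas phase for the vinyl member, -0.2 kcal/mol, is lower than that for the acetyl member, 5.6 kcal/mol. As for the size of the gap, the blind forecast of 2.5 kcal/mol for the gap by which the acetyl member would lie below the other, both barriers taken in electronic energy above the separated molecules at ωB97M-V/def2-TZVP//B3LYP-D3(BJ)/def2-SVP in the gas phase, came out 8.3 kcal/mol too large. In the calculation, the barrier in electronic energy above the separated molecules at ωB97M-V/def2-TZVP//B3LYP-D3(BJ)/def2-SVP in the gas phase of the vinyl member lies 5.8 kcal/mol below that of the acetyl member.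

Now look at each member's transition state. The bond orders are of Wiberg's kind, in the IAO basis and the charges are IAO charges, at B3LYP-D3(BJ)/def2-SVP. Take C5-C9, at the carbon that bears the group. The optimised structures show a C5-C9 distance of 2.45 Å at the transition state of the vinyl member and a C5-C9 distance of 2.48 Å at the transition state of the acetyl member. Then comes C4-C8, at the other end of the dipole. C4-C8 at the transition state of the vinyl member, 2.39 Å, is longer than that bond at the transition state of the acetyl member, 2.19 Å. C4-C8 and C5-C9 are about equally far along at the transition state of the vinyl member. The transition state is early in both members.

Where does the step end? The reaction energy in electronic energy between the separate, relaxed molecules of the two sides at ωB97M-V/def2-TZVP//B3LYP-D3(BJ)/def2-SVP in the gas phase for the vinyl member, -68.4 kcal/mol, is lower than that for the acetyl member, -55.1 kcal/mol. With the energies of the geometry's own level, the barrier in electronic energy above the separated molecules at B3LYP-D3(BJ)/def2-SVP in the gas phase for the acetyl member, 0.9 kcal/mol, is higher than that for the vinyl member, -1.9 kcal/mol.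

Now the charges. On the alkene side, the two members are about the same in the charge on C9 and the charge on C8, all at the transition state. On C5 itself, the charge on C5 at the transition state of the vinyl member, -0.11 e, is more positive than that at the transition state of the acetyl member, -0.17 e. At the other end of the dipole, the charge on C4 at the transition state of the vinyl member, -0.27 e, is more negative than that at the transition state of the acetyl member, -0.18 e.

Which charge on C4 goes with the lower barrier in this pair?

In this pair the lower barrier in electronic energy above the separated molecules at ωB97M-V/def2-TZVP//B3LYP-D3(BJ)/def2-SVP in the gas phase goes with the more negative charge on C4 at the transition state.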